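`CC(=O)[C:6](C(C)=O)=[S+:7][O-:1].FC(F)(F)[C:3]#[CH:8]`

The ring in which the bonds change has five atoms, C6, S7, O1, C8 and C3, in the reaction `CC(=O)[C:6](C(C)=O)=[S+:7][O-:1].FC(F)(F)[C:3]#[CH:8]>>CC(=O)[C:6]1(C(C)=O)[S:7][O:1][CH:8]=[C:3]1C(F)(F)F`. As drawn, from left to right, this step is a 1,3-dipolar cycloaddition of a sulfine (a thiocarbonyl oxide) to an alkyne. Partner A is `CC(=O)[C:6](=[S+:7][O-:1])C(C)=O`, which bears O1, C6 and S7, and partner B is `[CH:8]#[C:3]C(F)(F)F`, which bears C3 and C8.

In partner A, C6 carries two acetyl groups and is double-bonded to S7, which bears a formal positive charge; O1, singly bonded to S7, bears a formal negative charge. In partner B, C3 carries the trifluoromethyl group, C8 carries a hydrogen atom, and a triple bond joins the two. Two bonds form: C6-C3 and O1-C8. C6-S7 drops to a single bond, and the triple bond C3-C8 becomes a double bond. In the drawn product C6 has four single bonds, and the formal charges on S7 and O1 are gone. How long are the two new contacts at the transition state? How far has each of them come, and where do the bonds of the starting molecules stand at that point?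

The optimised saddle point has 2.34 Å for C6-C3 and 2.04 Å for O1-C8 at the transition state. The path ends with C6-C3 at 1.52 Å at the product end of the path and O1-C8 at 1.33 Å. Lengths leave the progress of each bond open, and bond orders come next. The bond orders are of Wiberg's kind, in the IAO basis and the charges are IAO charges, at B3LYP-D3(BJ)/def2-SVP. The bond order of O1-C8 at the transition state, 0.35, is larger than that of C6-C3, 0.28. C6-C3 stands at 28% of its change in bond order at the transition state, and O1-C8 stands at 30% of its change in bond order. O1-C8 and C6-C3 are about equally far along at the transition state. On average the two forming bonds stand at 29% of their change in bond order at the transition state, and this is an early transition state. The bonds that the two molecules bring along appear in the calculation with a bond order of 1.29 for C6-S7 at the transition state, a bond order of 2.46 for C3-C8 and a bond order of 1.17 for S7-O1. The path runs in one stage.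

The level is ωB97M-V/def2-TZVP//B3LYP-D3(BJ)/def2-SVP in the gas phase, the energies are given in electronic energy and a barrier is counted from the separated molecules, unless something else is named. Which partner gives electrons as the contacts form? Two pairings of frontier orbitals are open. The gap from the HOMO of partner A to the LUMO of partner B at B3LYP-D3(BJ)/def2-SVP, 7.1 eV, is larger than the gap from the HOMO of partner B to the LUMO of partner A at B3LYP-D3(BJ)/def2-SVP, 5.0 eV. The electron count at the saddle point comes to a net charge of 0.01 e on partner A at the transition state and a net charge of -0.01 e on partner B at the transition state. At the oxygen end of the new ring, the calculation sets O1 with a charge of -0.74 e at the reactant end of the path beside O1 with a charge of -0.64 e at the transition state.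

How high is the climb to this structure? The computed answer is a 21.3 kcal/mol barrier in electronic energy above the separated molecules at ωB97M-V/def2-TZVP//B3LYP-D3(BJ)/def2-SVP in the gas phase. What does it cost to bend each partner into shape, and what does their contact return? The 13.7 kcal/mol of electronic energy to distort partner A, the 10.9 kcal/mol of electronic energy to distort partner B and the electronic interaction energy of -14.9 kcal/mol between them add up to the barrier of 9.7 kcal/mol in electronic energy above the separated molecules at B3LYP-D3(BJ)/def2-SVP in the gas phase. Where does the step end? The closed ring lies at a -57.9 kcal/mol reaction energy in electronic energy between the separate, relaxed molecules of the two sides at ωB97M-V/def2-TZVP//B3LYP-D3(BJ)/def2-SVP in the gas phase.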